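`O=[c:8]1[o:1][n:6][c:2]([CH2:5]CCc2ccccc2)[o:7]1`

C2 carries the carbon substituent of the ring through the methylene carbon C5: a chain of three methylene groups that ends in a phenyl ring. C8 carries a carbonyl oxygen and stands between the ring oxygens O1 and O7. N6 is bonded to O1 on one side and, by a double bond, to C2 on the other. The step as drawn is `O=[c:8]1[o:1][n:6][c:2]([CH2:5]CCc2ccccc2)[o:7]1>>O=[C:8]=[O:1].c1ccc(CC[CH2:5][N:6]=[C:2]=[O:7])cc1`. As drawn, from left to right, this step is a loss of carbon dioxide from a dioxazolone to an isocyanate (the Lossen type).

What is the molecule on the left? It is a neutral five-membered ring of two carbons, two oxygens and one nitrogen, with the chain and its phenyl ring attached.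

What stands on the right? Two separate molecules. One is carbon dioxide, made up of C8, O1 and the carbonyl oxygen. The other is an open-chain isocyanate: the chain with its phenyl ring is bonded through C5 to N6, and C2 has double bonds to N6 and to O7.

Which bonds are new, and which are gone? C5-N6 forms: C5 leaves C2 and passes to N6. Three bonds break: C5-C2, N6-O1 and C8-O7. C2-O7 rises to a double bond, and O1-C8 rises to a double bond.

What surrounds the reacting atoms on the product side? N6 has C5 and C2 as its neighbours. C2 has N6 and O7 as its two neighbours, with no carbon bonded to it.

One set of geometries, optimised at B3LYP-D3(BJ)/def2-SVP, serves both levels; reaction energies are differences between the separate, relaxed molecules of the two sides; the energies are electronic, in the gas phase.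

This step's reaction energy reads -37.8 kcal/mol at B3LYP-D3(BJ)/def2-SVP and -35.2 kcal/mol at ωB97M-V/def2-TZVP: a shift of +2.6 kcal/mol.

In this class, with 256 steps counted, the median shift is +3.1 kcal/mol, with eight of ten between +2.8 kcal/mol and +3.5 kcal/mol; this step, one of those counted, lies under that span.

For a further step in this class, the estimate of the reaction energy at ωB97M-V/def2-TZVP is the value at B3LYP-D3(BJ)/def2-SVP plus 3.1 kcal/mol, usually to within 0.4 kcal/mol, as far as that span reaches from the median; what the margin covers is the shift's spread among the counted steps, not the error of either level.

On this step: -37.8 kcal/mol plus 3.1 kcal/mol gives -34.7 kcal/mol, against -35.2 kcal/mol at ωB97M-V/def2-TZVP; the two values lie 0.5 kcal/mol apart, outside the margin.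

How often such an estimate holds was counted on some computed cases of the class; for further cases it may hold less often.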